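The atom labels mark the bonds that have to be made and broken: `C[C@@H:3]1[CH:1]=[C:9](Br)[CH2:5][N:8]=[N:4]1>>C/[CH:3]=[CH:1]/[C:9](Br)=[CH2:5].[N:8]#[N:4]`. The step drawn here, read from left to right, is a retro-Diels-Alder loss of dinitrogen from a 3,6-dihydropyridazine to a diene.

The reactant is a six-membered ring holding two neighbouring nitrogen atoms. Within it, C3 is singly bonded to N4, N4 is double-bonded to N8, N8 is singly bonded to C5, C5 is singly bonded to C9, C9 is double-bonded to C1, and C1 is singly bonded to C3. C3 carries a methyl group and one hydrogen and is a stereocentre as drawn. C1 carries one hydrogen, C9 the bromine, and C5 two hydrogens. The product side has two molecules: an open-chain bromodiene and dinitrogen. C3-N4 breaks, and C5-N8 breaks. C3-C1 rises to a double bond, drawn trans, with the methyl group and C9 on opposite sides. C9-C5 rises to a double bond, with C5 as a methylene end. C1-C9 drops to a single bond. N8-N4 rises to a triple bond.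

Reaction energies are differences between the separate, relaxed molecules of the two sides; one set of geometries, optimised at B3LYP-D3(BJ)/def2-SVP, serves both levels; the energies are electronic, in the gas phase. This step's reaction energy reads -38.7 kcal/mol at M06-2X/def2-TZVP and -37.5 kcal/mol at ωB97M-V/def2-TZVP: a shift of +1.2 kcal/mol. Over 345 counted steps of this class, the shift has a median of +1.1 kcal/mol, eight of ten from +0.6 kcal/mol to +1.8 kcal/mol; this step, one of those counted, lies inside that span. With a further step of this class in hand, its reaction energy at M06-2X/def2-TZVP plus 1.1 kcal/mol stands for the one at ωB97M-V/def2-TZVP, allowing 0.7 kcal/mol, as far as that span reaches from the median; that margin is on the change of level alone. On this step: -38.7 kcal/mol plus 1.1 kcal/mol gives -37.6 kcal/mol; at ωB97M-V/def2-TZVP the calculation gives -37.5 kcal/mol; the two values lie 0.1 kcal/mol apart, inside the margin.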